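What can a person work out about this rearrangement from the structures alone, and how high does the calculation put its barrier?

Start with what the forecaster had in front of it: the structures, the bonds that change, the level of theory and the medium. It had no number of the calculation, neither an energy nor a distance. Look at the same drawing: `C[C:3](C)(/[CH:1]=[CH:6]/c1ccc(C(F)(F)F)cc1)[O:8][C:4]#[N:7]>>C[C:3](C)=[CH:1][C@H:6](c1ccc(C(F)(F)F)cc1)[N:7]=[C:4]=[O:8]`. The step drawn here, read from left to right, is a [3,3]-sigmatropic rearrangement of an allylic cyanate or thiocyanate to an isocyanate or isothiocyanate.

Read the left side first. C3 carries two methyl groups, O8 and C1. C1 is doubly bonded to C6, and C6 bears a benzene ring with a trifluoromethyl group at the para position. O8 is joined to C4, and C4 is triply bonded to N7. The atoms C6, C1, C3, O8, C4 and N7 thus make an open chain, with C6 and N7 as its two ends. On the right side those two ends are joined: N7-C6 forms and O8-C3 breaks. C1-C6 drops to a single bond and C3-C1 rises to a double bond. C4-O8 rises to a double bond, and N7-C4, drawn triple on the left, is drawn double on the right.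

The forecaster pictured those six atoms closing into one ring. It reasoned that the isocyanate would be far more stable than the cyanate. The forecaster concluded that the transition state should therefore be early, with the breaking bond only modestly stretched and the forming bond still long. The forecaster argued that the two methyl groups on C3 would help O8-C3 loosen, because positive charge on the allyl fragment would sit partly on a tertiary carbon. It thought that the aryl group on C6 could spread developing charge at that end. It expected the trifluoromethyl group to temper that help and raise the barrier only slightly. It also reasoned that the cyanate would accept electron density readily. A well-polarized ring with a weak bond breaking should then have a moderate barrier, in the forecaster's view. It guessed one value for the barrier and one for each of the two changing distances.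

Now to the calculation, one item at a time. The setting, unless another is named: electronic energy, ωB97M-V/def2-TZVP//B3LYP-D3(BJ)/def2-SVP, the gas phase, with a barrier measured from the minimum at the reactant end of the path. For the whole step the calculation gives a reaction energy of -21.1 kcal/mol at ωB97M-V/def2-TZVP//B3LYP-D3(BJ)/def2-SVP in the gas phase, in electronic energy, between the minima at the two ends of the path. The step must clear a 15.3 kcal/mol barrier at ωB97M-V/def2-TZVP//B3LYP-D3(BJ)/def2-SVP in the gas phase, in electronic energy, above the minimum at the reactant end of the path. The blind forecast of 22.0 kcal/mol for the barrier in electronic energy above the minimum at the reactant end of the path at ωB97M-V/def2-TZVP//B3LYP-D3(BJ)/def2-SVP in the gas phase proved 6.7 kcal/mol too high.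

The geometry comes next, beginning with the bond that breaks. The optimised saddle point has a single imaginary frequency of 159i cm-1. The path has a single stage. The breaking bond goes from O8-C3 measuring 1.51 Å at the reactant end of the path to O8-C3 measuring 2.19 Å at the transition state. The forecast of 2.05 Å for O8-C3 proved 0.14 Å too short, which counts as a hit.

Then the bond that forms. The path closes with N7-C6 measuring 1.45 Å at the product end of the path, against N7-C6 measuring 2.57 Å at the transition state. The forecast of 2.35 Å for N7-C6 proved 0.22 Å too short.

Distances are one view of the saddle point, and bond orders are another. Charges are IAO charges and bond orders are Wiberg bond orders in the IAO basis, at B3LYP-D3(BJ)/def2-SVP. The two bonds that form and break show a bond order of 0.13 for N7-C6 at the transition state and a bond order of 0.23 for O8-C3. On the cyano side the structure has a bond order of 1.53 for C4-O8 and a bond order of 2.38 for N7-C4. On the allyl side stand a bond order of 1.36 for C3-C1 and a bond order of 1.52 for C1-C6.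

How far has each bond come? N7-C6 stands at 13% of its change in bond order, and O8-C3 stands at 71% of its change in bond order. The two forming and breaking bonds have made 42% of their change in bond order on average. O8-C3 makes up 64% of the stretching of the two forming and breaking bonds in the imaginary mode, and N7-C6 makes up 36% of the stretching of the two forming and breaking bonds in the imaginary mode. O8-C3 is further along than N7-C6 at the transition state. The blind forecast that the transition state would be early does not hold: the transition state is central.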